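`C1CC1[N+:6](=[CH2:9])[O-:2].N#CC[CH:4]=[CH2:3]`

Five atoms make up the ring in which the bonds change: C9, N6 and O2 of `C1CC1[N+:6](=[CH2:9])[O-:2]`, and C3 and C4 of `N#CC[CH:4]=[CH2:3]`. In the first molecule N6 carries a cyclopropyl group and a formal positive charge, is doubly bonded to the methylene carbon C9, and is singly bonded to O2, which carries the formal negative charge. In the second molecule the terminal carbon C3 is doubly bonded to C4, and C4 bears the methylene group that holds the cyano group. C9-C4 forms and O2-C3 forms, so a five-membered ring closes in `N#CC[C@@H:4]1[CH2:9][N:6](C2CC2)[O:2][CH2:3]1`. C9-N6 drops to a single bond, and C4-C3 drops to a single bond as well. The formal charges on N6 and O2 are gone in the product. The transition state is the endo one. How high does this one saddle point lie, and how does the answer depend on the kind of energy in which it is quoted? A convention is needed before any value is given: energies are given in electronic energy at ωB97M-V/def2-TZVP//B3LYP-D3(BJ)/def2-SVP in the gas phase, unless something else is named, and a barrier is counted from the separated molecules. In this convention the calculation finds a barrier in electronic energy above the separated molecules at ωB97M-V/def2-TZVP//B3LYP-D3(BJ)/def2-SVP in the gas phase that comes to 12.3 kcal/mol. The vibrational ground state of each species comes next, and going from electronic energy to electronic energy with zero-point energy at B3LYP-D3(BJ)/def2-SVP in the gas phase raises the barrier, counted from the separated molecules, by 1.7 kcal/mol. With this term included, the same saddle point has a barrier in electronic energy with zero-point energy above the separated molecules at ωB97M-V/def2-TZVP//B3LYP-D3(BJ)/def2-SVP in the gas phase that comes to 14.0 kcal/mol. Thermal terms turn this quantity into a barrier in enthalpy above the separated molecules at ωB97M-V/def2-TZVP//B3LYP-D3(BJ)/def2-SVP in the gas phase that comes to 13.3 kcal/mol. What becomes of the number once two molecules that meet in one transition state are treated in free energy? The computed frequencies give a barrier in free energy (harmonic, 1 atm) above the separated molecules at ωB97M-V/def2-TZVP//B3LYP-D3(BJ)/def2-SVP in the gas phase that comes to 26.8 kcal/mol. Measured against the starting kind of energy, going from electronic energy to free energy (harmonic, 1 atm) at B3LYP-D3(BJ)/def2-SVP in the gas phase raises the barrier, counted from the separated molecules, by 14.5 kcal/mol. The harmonic formula can be replaced for the low modes, and the result is then a barrier in free energy (low modes after Grimme, 1 atm) above the separated molecules at ωB97M-V/def2-TZVP//B3LYP-D3(BJ)/def2-SVP in the gas phase that comes to 27.5 kcal/mol. One choice remains, the standard state. For a free energy that refers to dissolved species, the standard state is a concentration of one mole per litre for every solute, in place of the pressure of one atmosphere used for an ideal gas. With the harmonic treatment and this reference the optimised structures yield a barrier in free energy (harmonic, 1 M) above the separated molecules at ωB97M-V/def2-TZVP//B3LYP-D3(BJ)/def2-SVP in the gas phase that comes to 24.9 kcal/mol. With both changes applied, the same endo saddle point shows a barrier in free energy (low modes after Grimme, 1 M) above the separated molecules at ωB97M-V/def2-TZVP//B3LYP-D3(BJ)/def2-SVP in the gas phase that comes to 25.6 kcal/mol.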